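The starting ether, `CC[C:9](=[CH2:6])[CH2:1][O:4][C:5](OC)=[CH2:8]`, carries its substituents on two atoms of the reacting array. An ethyl group stands on C9 and a methoxy group on C5, while C1, C6 and C8 are plain methylene carbons. C9 is doubly bonded to C6 and singly bonded to C1. C5 is doubly bonded to C8 and singly bonded to O4, and O4 links this unit to C1. The molecule thus holds two three-atom units, C6, C9, C1 and C8, C5, O4, joined through O4-C1.

The drawn product, `[CH2:1]=[C:9](CC)[CH2:6][CH2:8][C:5](=[O:4])OC`, tells which bonds are involved. C8-C6 forms and O4-C1 breaks. C5-O4 rises to a double bond and C1-C9 rises to a double bond, while C8-C5 and C9-C6 each drop to a single bond. Both paths run through this one change, `CC[C:9](=[CH2:6])[CH2:1][O:4][C:5](OC)=[CH2:8]>>CC[C:9]([CH2:6][CH2:8][C:5](OC)=[O:4])=[CH2:1]`, and on each of them the reacting atoms form a ring of six atoms at the transition state. The fork therefore lies in the name of that transition state: one path goes by a chair, the other by a boat.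

From the structures alone, a choice between these shapes could be argued. The forecaster reasoned that the chair would keep the two three-atom units staggered, while the boat would bring them into an eclipsed relationship. It reasoned that the ethyl group on C9 and the methoxy group on C5 would project outward in both shapes. The forecaster argued that the unsubstituted carbons C1, C6 and C8 would give nothing to offset the chair's preference. The forecaster expected that the chair path would have the lower barrier, and it guessed the size of the gap too.

The level is ωB97M-V/def2-TZVP//B3LYP-D3(BJ)/def2-SVP in the gas phase and the energies are given in electronic energy, unless something else is named; a barrier is counted from the reactant at its lowest located minimum. The blind forecast that the chair path would have the lower barrier holds: the barrier in electronic energy above the reactant at its lowest located minimum at ωB97M-V/def2-TZVP//B3LYP-D3(BJ)/def2-SVP in the gas phase on the chair path, 25.2 kcal/mol, is lower than that on the boat path, 28.6 kcal/mol. On the size of the separation, the blind forecast of 5.0 kcal/mol for the gap by which the chair path would lie below the other, both barriers taken in electronic energy above the reactant at its lowest located minimum at ωB97M-V/def2-TZVP//B3LYP-D3(BJ)/def2-SVP in the gas phase, came out 1.6 kcal/mol too large, which counts as a hit. In the calculation, the barrier in electronic energy above the reactant at its lowest located minimum at ωB97M-V/def2-TZVP//B3LYP-D3(BJ)/def2-SVP in the gas phase of the boat path lies 3.4 kcal/mol above that of the chair path. Between these two computed routes, the chair path is favoured over the boat path, of the paths computed. Both paths end in the one ester, and the reaction energy in electronic energy between the separate, relaxed molecules of the two sides at ωB97M-V/def2-TZVP//B3LYP-D3(BJ)/def2-SVP in the gas phase on the chair path, -36.9 kcal/mol, and that on the boat path, -36.9 kcal/mol, are about the same.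

Attention now moves to the transition states themselves. Bond orders are Wiberg bond orders in the IAO basis, at B3LYP-D3(BJ)/def2-SVP. How far has each path come at its saddle point? The transition state is early in both paths. The two bonds to ask about next are the one that forms and the one that breaks. For the chair structure, at the chair transition state, O4-C1 is further along than C8-C6. Turning to the boat structure, O4-C1 is further along than C8-C6 at the boat transition state. The two paths are about the same in the mean share of their change in bond order that the two forming and breaking bonds have made, the share of its change in bond order that C8-C6 has made and the share of its change in bond order that O4-C1 has made, all at the transition state. One number remains that sets the two structures apart, the synchronicity, and the synchronicity at the boat transition state, 0.63, is smaller than that at the chair transition state, 0.71. A final pair of barriers comes from the method that supplied the geometries, and the barrier in electronic energy above the reactant at its lowest located minimum at B3LYP-D3(BJ)/def2-SVP in the gas phase on the boat path, 23.6 kcal/mol, is higher than that on the chair path, 21.2 kcal/mol.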